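`CC(C)(C)/[CH:7]=[N+:3](/C)[O-:1].N#CC[C:5]#[CH:9]`

Question: what does the group on C7 do to the barrier and the transition state of this ring closure?

The two structures differ at one place: C7 carries a tert-butyl group in one member and a 4-fluorophenyl group in the other. The partner with the cyano group is the same in both. The tert-butyl member runs as `CC(C)(C)/[CH:7]=[N+:3](/C)[O-:1].N#CC[C:5]#[CH:9]>>CC(C)(C)[C@H:7]1[N:3](C)[O:1][CH:9]=[C:5]1CC#N`, and the 4-fluorophenyl member runs as `C/[N+:3]([O-:1])=[CH:7]/c1ccc(F)cc1.N#CC[C:5]#[CH:9]>>C[N:3]1[O:1][CH:9]=[C:5](CC#N)[C@H:7]1c1ccc(F)cc1`. In each reactant, N3 bears a methyl group and a formal positive charge, O1 bears a formal negative charge, and C7 is double-bonded to N3. In the partner, C5 carries the cyanomethyl chain and C9 carries a hydrogen. Two bonds form, C7-C5 and O1-C9, and these close a five-membered ring of C7, N3, O1, C9 and C5. C7-N3 drops to a single bond, and C5-C9 is drawn as a double bond in the product. The varied group stands directly on C7, an atom that gains a bond. O1 and C9, the atoms of the other new bond, carry no varied group.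

How high is the barrier in each member? Does C7-C5 come along differently from O1-C9? Do the charges differ, and where does the step end?

What follows is electronic energy at ωB97M-V/def2-TZVP on geometries from B3LYP-D3(BJ)/def2-SVP in the gas phase, with each barrier counted from the separated molecules, wherever nothing else is named. From the tert-butyl member to the 4-fluorophenyl member the barrier in electronic energy above the separated molecules at ωB97M-V/def2-TZVP//B3LYP-D3(BJ)/def2-SVP in the gas phase goes down by 2.3 kcal/mol, from 14.6 kcal/mol to 12.3 kcal/mol.

Now the transition states, where the reacting atoms form a ring of five atoms in each member. Bond orders are Wiberg bond orders in the IAO basis and charges are IAO charges, at B3LYP-D3(BJ)/def2-SVP. The transition state is early in both members.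

The bond at the changed carbon is the one to ask about: how far has C7-C5 come, set beside O1-C9? O1-C9 and C7-C5 are about equally far along at the transition state of the tert-butyl member, and at the transition state of the 4-fluorophenyl member, O1-C9 and C7-C5 are about equally far along. The two members are about the same in the share of its change in bond order that C7-C5 has made, the share of its change in bond order that O1-C9 has made, the charge on C7, the charge on C5 and the charge on C9, all at the transition state.

What charge does the oxygen end carry? The calculation has O1 with a charge of -0.43 e at the transition state of the tert-butyl member, and O1 with a charge of -0.41 e at the transition state of the 4-fluorophenyl member.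

Where does the step end? The reaction energy in electronic energy between the separate, relaxed molecules of the two sides at ωB97M-V/def2-TZVP//B3LYP-D3(BJ)/def2-SVP in the gas phase for the 4-fluorophenyl member, -50.0 kcal/mol, is higher than that for the tert-butyl member, -53.2 kcal/mol.

How far does the effect on the barrier hang on the method? The barrier in electronic energy above the separated molecules at B3LYP-D3(BJ)/def2-SVP in the gas phase for the 4-fluorophenyl member, 8.0 kcal/mol, is lower than that for the tert-butyl member, 9.8 kcal/mol.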